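The reaction as drawn is `C=[C:6](C)[NH2:9].C/[N:3]=[CH:1]/O>>C=[C:6](C)[N:3](C)[CH:1](O)[NH2:9]`: an amino group, N9, and a methyl group sit on C6, which also carries a double bond to a methylene end; N3 bears a methyl group, and C1, double-bonded to N3, bears a hydroxyl group and one hydrogen. This step is classed by the bonds that change in it: two carbon-nitrogen bonds form, a carbon-nitrogen bond breaks and a carbon-nitrogen double bond becomes a single bond; the other members are steps that start from two molecules, taken from a public data set and computed anew, that share this pattern. For the class it counts which bonds change and which of them share an atom, nothing else in the molecules; no member has more than 10 non-hydrogen atoms.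

The molecule `C=[C:6](C)[NH2:9]` is a propene with its amino group on the central carbon, and `C/[N:3]=[CH:1]/O` is an open chain of four non-hydrogen atoms: the methyl carbon, N3, C1 and the oxygen. Each molecule brings two reacting atoms, C6 and N9 from one, C1 and N3 from the other. C6-N9 breaks. N9 gains a new bond to C1, which is C1-N9, and C6 gains a new bond to N3, which is N3-C6. C1-N3 drops to a single bond. At the saddle point, C1, N3, C6 and N9 make up a ring of four atoms. The product `C=[C:6](C)[N:3](C)[CH:1]([NH2:9])O` has two new carbon-nitrogen bonds: C1 now bears the amino group beside its hydroxyl group and hydrogen, and N3 now bears three carbons and no hydrogen.

In this class two molecules meet at the saddle point; level, geometries and harmonic frequencies: B3LYP-D3(BJ)/def2-SVP, gas phase; both barriers count from the separated molecules. Vibrations keep half a quantum each even at absolute zero: the zero-point energy; its change on the way to the saddle point goes into the barrier. +0.8 kcal/mol: that is the correction of this step, whose barrier is 59.5 kcal/mol in electronic energy and 60.3 kcal/mol with zero-point energy. Counted over 102 of the class's steps, the correction has a median of +1.2 kcal/mol; the middle four fifths reach from +0.1 kcal/mol to +1.9 kcal/mol; the step told here lies inside that range. With 1.2 kcal/mol added, the electronic barrier met the barrier with zero-point energy within 1.1 kcal/mol in at least four of five counted steps; the same serves for a further step of the class. The rule's answer for this step is 60.7 kcal/mol, the calculated barrier 60.3 kcal/mol; they part by 0.4 kcal/mol: inside the margin.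

How often such an estimate holds was counted on some computed cases of the class; for further cases it may hold less often.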